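`Fc1ccc([C:5]#[N+:9][CH2-:1])cc1.c1csc([C:2]#[CH:6])c1`

Before trusting any barrier, look at what the structures themselves show. In the first molecule, C5 carries a fluorophenyl ring, with the fluorine opposite the point of attachment, and is triply bonded to N9, which bears a formal positive charge. N9 is joined to C1, a methylene end with a formal negative charge. In the second molecule, a thiophene ring sits on C2, and the other alkyne carbon, C6, is terminal and bears a hydrogen.

The reaction as drawn is `Fc1ccc([C:5]#[N+:9][CH2-:1])cc1.c1csc([C:2]#[CH:6])c1>>Fc1ccc([C:5]2=[N:9][CH2:1][C:2](c3cccs3)=[CH:6]2)cc1`.

As drawn, from left to right, this step is a 1,3-dipolar cycloaddition of a nitrile ylide to an alkyne.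

Two bonds must form, C5-C6 and C1-C2, and the drawn product has a ring of five atoms: C5, C6, C2, C1 and N9. The saddle point and the minima on both sides were optimised at B3LYP-D3(BJ)/def2-SVP in the gas phase, and every other level here is a single point on those geometries.

What has to be known? How high is this saddle point, and how much does the figure shift when another level is applied to the same structures? Energies are given in electronic energy at B3LYP-D3(BJ)/def2-SVP in the gas phase and a barrier is counted from the separated molecules, unless something else is named.

Begin with the shifts. What does the nearest level in name do? From B3LYP-D3(BJ)/def2-SVP to B3LYP/def2-SVP//B3LYP-D3(BJ)/def2-SVP the barrier, counted from the separated molecules, rises by 6.5 kcal/mol; both barriers are in electronic energy in the gas phase. A second basis set is the next thing to test: from B3LYP-D3(BJ)/def2-SVP to B3LYP/6-31G(d)//B3LYP-D3(BJ)/def2-SVP the barrier, counted from the separated molecules, rises by 5.1 kcal/mol (this shift includes the effect of dropping the dispersion correction); both barriers are in electronic energy in the gas phase. What of another functional on the same basis set? From B3LYP-D3(BJ)/def2-SVP to ωB97X-D/def2-SVP//B3LYP-D3(BJ)/def2-SVP the barrier, counted from the separated molecules, rises by 2.6 kcal/mol; both barriers are in electronic energy in the gas phase. The remaining level differs in both functional and basis set: from B3LYP-D3(BJ)/def2-SVP to M06-2X/6-311+G(d,p)//B3LYP-D3(BJ)/def2-SVP the barrier, counted from the separated molecules, rises by 3.1 kcal/mol; both barriers are in electronic energy in the gas phase.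

Shifts are differences, and a sceptic also asks for the barriers themselves. The reference figure is a 5.1 kcal/mol barrier above the separated molecules, in electronic energy at B3LYP-D3(BJ)/def2-SVP in the gas phase. In the same order of levels, the first single point gives an 11.6 kcal/mol barrier above the separated molecules, in electronic energy at B3LYP/def2-SVP//B3LYP-D3(BJ)/def2-SVP in the gas phase. Next comes a 10.2 kcal/mol barrier above the separated molecules, in electronic energy at B3LYP/6-31G(d)//B3LYP-D3(BJ)/def2-SVP in the gas phase. The third is a 7.7 kcal/mol barrier above the separated molecules, in electronic energy at ωB97X-D/def2-SVP//B3LYP-D3(BJ)/def2-SVP in the gas phase. The fourth is an 8.2 kcal/mol barrier above the separated molecules, in electronic energy at M06-2X/6-311+G(d,p)//B3LYP-D3(BJ)/def2-SVP in the gas phase.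

And what separates the two sides of the reaction at each of these levels? The reference figure is a -95.6 kcal/mol reaction energy between the separate, relaxed molecules of the two sides, in electronic energy at B3LYP-D3(BJ)/def2-SVP in the gas phase. The first single point gives a -88.3 kcal/mol reaction energy between the separate, relaxed molecules of the two sides, in electronic energy at B3LYP/def2-SVP//B3LYP-D3(BJ)/def2-SVP in the gas phase. Next comes a -91.7 kcal/mol reaction energy between the separate, relaxed molecules of the two sides, in electronic energy at B3LYP/6-31G(d)//B3LYP-D3(BJ)/def2-SVP in the gas phase. The third is a -103.0 kcal/mol reaction energy between the separate, relaxed molecules of the two sides, in electronic energy at ωB97X-D/def2-SVP//B3LYP-D3(BJ)/def2-SVP in the gas phase. The fourth is a -95.2 kcal/mol reaction energy between the separate, relaxed molecules of the two sides, in electronic energy at M06-2X/6-311+G(d,p)//B3LYP-D3(BJ)/def2-SVP in the gas phase.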